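`Fc1cccc([C@@H:3]2[CH:2]=[CH:5][CH2:8]2)c1>>Fc1cccc(/[CH:3]=[CH:2]/[CH:5]=[CH2:8])c1`

`CC(C)(C)O[C@H:3]1[CH:2]=[CH:5][CH2:8]1>>CC(C)(C)O/[CH:3]=[CH:2]/[CH:5]=[CH2:8]`

As drawn, from left to right, either reaction is an electrocyclic ring opening of a cyclobutene.

Common to the 3-fluorophenyl member and the tert-butoxy member is a cyclobutene ring: four carbons, one double bond between them, and a substituent on one saturated ring carbon. In the labelled drawings that double bond joins C2 and C5, C8 is the ring methylene, and C3 is the stereocentre that carries a hydrogen and the substituent. The drawn change is the same in both reactions: C3-C8 breaks and no new bond forms between separate atoms, which opens the ring to a chain of the same four carbons in the order C3, C2, C5, C8. C3-C2 rises to a double bond, C5-C8 rises to a double bond, and C2-C5 drops to a single bond. The one group changed is the substituent on C3, and it stands directly on an atom of the breaking bond. In the 3-fluorophenyl member it is a benzene ring attached to C3 through one ring carbon, with fluorine at the meta position. In the tert-butoxy member C3 bears an oxygen, and that oxygen bears a tertiary carbon with three methyl groups. The products are substituted butadienes, with C8 as an unsubstituted terminal methylene and the substituent at the C3 end, drawn trans to C5 across the double bond between C3 and C2.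

Which barrier is the lower is said only for gaps over 1.0 kcal/mol; the geometries come from B3LYP-D3(BJ)/def2-SVP for both levels; electronic energy and the gas phase hold for every barrier here; the two barriers have one kind of zero: the reactant at its lowest located minimum. At B3LYP/def2-SVP one finds a barrier of 27.5 kcal/mol for the 3-fluorophenyl member and of 23.3 kcal/mol for the tert-butoxy member: the tert-butoxy member has the lower one, by 4.2 kcal/mol. The 3-fluorophenyl member's barrier stands at 27.6 kcal/mol and the tert-butoxy member's at 23.4 kcal/mol at B3LYP-D3(BJ)/def2-SVP: the two lie 4.2 kcal/mol apart, and the tert-butoxy member has the lower barrier. Between B3LYP/def2-SVP and B3LYP-D3(BJ)/def2-SVP the two barriers move by +0.1 kcal/mol (the 3-fluorophenyl member) and +0.1 kcal/mol (the tert-butoxy member): taken as the tert-butoxy member's barrier less the 3-fluorophenyl member's, the gap is -4.2 kcal/mol before the change and after, no move to the tenth. Taking the counted pairs of the class together, 177 pairs of 120 reactions, 0.7 kcal/mol is the median size of a barrier's move and 0.1 kcal/mol that of a gap's; eight of ten gaps move by 0.8 kcal/mol or less; of the 113 pairs whose gap is called at B3LYP/def2-SVP, the order is kept at B3LYP-D3(BJ)/def2-SVP by 107, turned round by none and too close to call for 6; this pair is one of those counted. Should a further pair of this class come up, the estimate of the gap at B3LYP-D3(BJ)/def2-SVP is the gap at B3LYP/def2-SVP, to within 0.8 kcal/mol in eight cases of ten; a single barrier is another matter: its median move, 0.7 kcal/mol, is at least twice the gap's, 0.1 kcal/mol; the 0.8 kcal/mol comes from the spread of the gaps' moves and holds nothing of the error of either level. The gap of this pair moves by 0.0 kcal/mol, which lies within the 0.8 kcal/mol of eight in ten; the tert-butoxy member has the lower barrier at B3LYP/def2-SVP and at B3LYP-D3(BJ)/def2-SVP alike: the order holds.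

How often such an estimate holds was counted on some computed cases of the class; for further cases it may hold less often.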